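`CC(=O)c1ccc([C@@:2]2(C(F)(F)F)[CH2:9][C:7](=O)[O:4]2)cc1`

The bonds C9-C2 and O4-C7 have to break in `CC(=O)c1ccc([C@@:2]2(C(F)(F)F)[CH2:9][C:7](=O)[O:4]2)cc1>>CC(=O)c1ccc([C:2](C(F)(F)F)=[O:4])cc1.O=[C:7]=[CH2:9]`. C9-C7 rises to a double bond, and C2-O4 rises to a double bond. Both breaking bonds belong to the four-membered ring of `CC(=O)c1ccc([C@@:2]2(C(F)(F)F)[CH2:9][C:7](=O)[O:4]2)cc1`, whose ring atoms run C2, C9, C7, O4. C2 carries the trifluoromethyl group and the aryl ring with its acetyl group, C7 carries the carbonyl oxygen, and C9 is the methylene carbon between them. The acetyl group stands unchanged on both sides of the arrow. Cutting the ring leaves O4 on C2 and C9 on C7: C2 and O4 end up in `CC(=O)c1ccc(C(=O)C(F)(F)F)cc1`, while C7 and C9 end up in `C=C=O`.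

As drawn, from left to right, this step is a [2+2] cycloreversion of a beta-lactone to a ketene and a carbonyl compound.

The saddle point of this step and the minima on both sides were optimised at B3LYP-D3(BJ)/def2-SVP in the gas phase, and every further level is a single point on those geometries. How high does the saddle point stand above the reactant? How far does that number differ from one level to the next? And what energy separates the two sides of the arrow? What follows is electronic energy at B3LYP-D3(BJ)/def2-SVP in the gas phase wherever nothing else is named, with each barrier counted from the reactant at its lowest located minimum.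

Two single-point levels stand beside the geometry's own. The first of them differs from it in the basis set alone. Set against B3LYP-D3(BJ)/def2-SVP, B3LYP-D3(BJ)/6-31G(d)//B3LYP-D3(BJ)/def2-SVP moves the barrier, counted from the reactant at its lowest located minimum, by 0.9 kcal/mol, which counts as about the same, both in electronic energy in the gas phase. The second differs from it in both functional and basis set. Set against B3LYP-D3(BJ)/def2-SVP, M06-2X/def2-TZVP//B3LYP-D3(BJ)/def2-SVP raises the barrier, counted from the reactant at its lowest located minimum, by 4.9 kcal/mol, both in electronic energy in the gas phase. With the shifts told, the barriers themselves come next. On the geometries optimised at B3LYP-D3(BJ)/def2-SVP, the saddle point's and those of the minima on both sides, the barrier in electronic energy above the reactant at its lowest located minimum in the gas phase comes to 53.0 kcal/mol at B3LYP-D3(BJ)/def2-SVP, 52.1 kcal/mol at B3LYP-D3(BJ)/6-31G(d) and 57.9 kcal/mol at M06-2X/def2-TZVP.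

The remaining question concerns the two sides of the arrow, with the products apart from each other. The calculation has a reaction energy of 31.3 kcal/mol in electronic energy between the separate, relaxed molecules of the two sides at B3LYP-D3(BJ)/def2-SVP in the gas phase. The single point with the changed basis set has a reaction energy of 32.1 kcal/mol in electronic energy between the separate, relaxed molecules of the two sides at B3LYP-D3(BJ)/6-31G(d)//B3LYP-D3(BJ)/def2-SVP in the gas phase. The remaining single point has a reaction energy of 30.9 kcal/mol in electronic energy between the separate, relaxed molecules of the two sides at M06-2X/def2-TZVP//B3LYP-D3(BJ)/def2-SVP in the gas phase.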